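`O=[C:4]=[C:7](Cl)Cl.Cl[C:8]#[CH:1]>>O=[C:4]1[C:7](Cl)(Cl)[CH:1]=[C:8]1Cl`

`O=[C:4]=[C:7](Cl)Cl.FC(F)(F)[C:8]#[CH:1]>>O=[C:4]1[C:7](Cl)(Cl)[CH:1]=[C:8]1C(F)(F)F`

Taken from left to right as drawn, the one reaction is a [2+2] cycloaddition of a ketene with an alkyne to a cyclobutenone and so is the other.

One group separates the two reactions: the chloro member carries a chlorine atom on C8, and the trifluoromethyl member carries a trifluoromethyl group on that same carbon. Each left-hand side holds two molecules: a ketene with two chlorine atoms on C7, and a terminal alkyne with its triple bond between C8 and C1 and a hydrogen on C1. Each right-hand side holds one molecule, a cyclobutenone, and its ring has four atoms. That ring runs from C4 to C7, on to C1, on to C8 and back to C4. In both members the right-hand side has two bonds that the left-hand side lacks, C7-C1 and C4-C8. No bond is gone altogether. C7-C4 drops to a single bond from the double bond of the ketene, and C8-C1 is a triple bond in the alkyne and a double bond in the ring. On the left-hand side the changed group sits directly on C8, an alkyne carbon whose bonds change. On the right-hand side it sits on the same atom, now a ring carbon joined to C4 and double-bonded to C1.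

For both members the reaction energy is taken between the separate, relaxed molecules of the two sides, right-hand side less left-hand side; the reaction energies compared are electronic ones, from the single level B3LYP-D3(BJ)/def2-SVP; in the solvent model no structure is relaxed again: reactants and products stand as optimised in the gas phase; reaction energies are ranked with their signs, the more negative being the lower, and not ranked at 1.0 kcal/mol or less apart.

In the gas phase the reaction energy of the chloro member is -61.9 kcal/mol and that of the trifluoromethyl member -58.2 kcal/mol; the difference comes to 3.7 kcal/mol, and the lower value belongs to the chloro member.

The chloro member's reaction energy in a conductor-like polarizable continuum model of acetonitrile amounts to -63.2 kcal/mol, the trifluoromethyl member's to -59.4 kcal/mol, so that the chloro member lies 3.8 kcal/mol lower.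

Subtracting the chloro member's reaction energy from the trifluoromethyl member's gives the energy of a formal exchange: the trifluoromethyl member's reaction forwards, the chloro member's backwards.

Between the gas phase and the conductor-like model of acetonitrile the shifts in reaction energy are -1.3 kcal/mol for the chloro member, -1.2 kcal/mol for the trifluoromethyl member; the difference reads +3.7 kcal/mol in the gas phase and +3.8 kcal/mol in the conductor-like model of acetonitrile and so changes by 0.1 kcal/mol.

From 55 reactions of this class 63 pairs were formed and counted: 0.6 kcal/mol is the median size of a difference's change, 0.8 kcal/mol that of a reaction energy's shift; in eight pairs out of ten the change is 1.8 kcal/mol or less; a lower member is named in the gas phase in 57 pairs; in the conductor-like model of acetonitrile that member stays lower in 54, gives way in none, and the call is too close in 3; this pair is part of that count.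

If the pair is a new one of this class, estimate the difference in the conductor-like model of acetonitrile by the one in the gas phase; eight times out of ten the two lie within 1.8 kcal/mol; in 54 of the 57 ranked pairs the lower member stays the same; for a single reaction energy the median shift is 0.8 kcal/mol, above the difference's 0.6 kcal/mol yet under two times that; whether the continuum model is right in itself, these counts do not say.

This pair: a change of 0.1 kcal/mol in the difference, within the 1.8 kcal/mol that covers eight pairs in ten; and the chloro member keeps the lower reaction energy from the gas phase to the conductor-like model of acetonitrile.

How often such an estimate holds was counted on some computed cases of the class; for further cases it may hold less often.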